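`C[Si](C)(C)O[C:4](=[CH2:2])[CH2:1][O:5][C:9]#[N:8]>>C[Si](C)(C)O[C:4]([CH2:2][N:8]=[C:9]=[O:5])=[CH2:1]`

`C[Si](C)(C)[C:4](=[CH2:2])[CH2:1][O:5][C:9]#[N:8]>>C[Si](C)(C)[C:4]([CH2:2][N:8]=[C:9]=[O:5])=[CH2:1]`

Read from left to right, both reactions drawn here are of one class: each is a [3,3]-sigmatropic rearrangement of an allylic cyanate or thiocyanate to an isocyanate or isothiocyanate.

What stays the same in the trimethylsiloxy member and the trimethylsilyl member is the working part of the molecule. Each reactant is an allylic cyanate: a methylene carbon, C1, carries the oxygen O5, and O5 carries the cyano group, with C9 triple-bonded to N8. C1 is joined to C4, and C4 is double-bonded to the methylene end C2. In both reactions, N8-C2 forms and O5-C1 breaks. The reacting atoms N8, C9, O5, C1, C4 and C2 make up a ring of six atoms at the transition state. Along the carbon chain, C1-C4 rises to a double bond and C4-C2 drops to a single bond. In the cyanate unit, C9-O5 rises to a double bond and N8-C9 goes from triple to double.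

One thing is changed: the group on C4. In the trimethylsiloxy member, an oxygen atom joins C4 to the silicon and its three methyl groups; in the trimethylsilyl member, the silicon sits directly on C4. C4 is a ring atom that keeps its three neighbours, and it stands next to both C1 and C2, the carbons where a bond is lost and a bond is made. Each product is an allylic isocyanate: C2 carries the nitrogen of the isocyanate group, and C4 keeps its group and is double-bonded to C1.

Both kinds of energy are computed on one set of geometries, optimised at B3LYP-D3(BJ)/def2-SVP, with the harmonic frequencies from there; a gap is called only where it is larger than 1.0 kcal/mol; both members' barriers are counted from the reactant at its lowest located minimum; the level B3LYP-D3(BJ)/def2-SVP and the gas phase apply to every barrier here; for the free energies every molecule counts as an ideal gas at 1 atm and 298.15 K.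

In electronic energy the barrier is 17.8 kcal/mol for the trimethylsiloxy member and 15.2 kcal/mol for the trimethylsilyl member; between the two lies a gap of 2.6 kcal/mol, the trimethylsilyl member being the lower.

The trimethylsiloxy member's barrier stands at 17.4 kcal/mol and the trimethylsilyl member's at 15.0 kcal/mol in free energy: the trimethylsilyl member has the lower barrier, by 2.4 kcal/mol.

The barriers move by -0.4 kcal/mol for the trimethylsiloxy member and by -0.2 kcal/mol for the trimethylsilyl member between electronic energy and free energy; taken as the trimethylsilyl member's barrier less the trimethylsiloxy member's, the gap is -2.6 kcal/mol in electronic energy and -2.4 kcal/mol in free energy, a move of 0.2 kcal/mol.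

Taking the counted pairs of the class together, 206 pairs of 148 reactions, the same change of the kind of energy moves a barrier by 0.6 kcal/mol in the median and a pair's gap by 0.4 kcal/mol, sizes without sign; eight of ten gaps move by 1.1 kcal/mol or less; of the 141 pairs whose gap is called in electronic energy, the order in free energy is the same in 125, the reverse in none and too close to call in 16; this pair is among those counted.

For a further pair of this class, the gap in free energy is usually found within 1.1 kcal/mol of the gap in electronic energy; a barrier by itself moves by 0.6 kcal/mol in the median, more than a gap (0.4 kcal/mol) but less than twice as far; these numbers leave aside how near the harmonic treatment comes to the truth.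

This pair's own move of the gap, 0.2 kcal/mol, lies within the 1.1 kcal/mol that covers eight cases of ten; the order of the two holds, with the trimethylsilyl member the lower in electronic energy as in free energy.

How often such an estimate holds was counted on some computed cases of the class; for further cases it may hold less often.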